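Notes to self, reading the drawing: `O=[N+]([O-])c1ncn(C[C@H:9]([O:7][C:5](=[O:8])C)[CH2:6]n2cc(C(=O)OCC)c(c3cc(ccc23)OC)=O)c1>>c1c(OC)cc2c(=O)c(C(OCC)=O)cn(c2c1)/[CH:6]=[CH:9]\Cn1cnc(c1)[N+](=O)[O-].[OH:8][C:5](C)=[O:7]`

C9 is the stereocentre. It carries the acetate oxygen O7, its own hydrogen, C6, and the methylene that links to a nitro-bearing imidazole ring. C6 is the neighbouring methylene, bonded to the ring nitrogen of the bicyclic core with the ethyl ester, and H6 is one of its two hydrogens. In the acetate, C5 bears O7, the carbonyl oxygen O8 and a methyl group.

This is a loss of acetic acid from an acetate.

Bookkeeping: O8-H6 forms, C9-O7 breaks and C6-H6 breaks. Between the two drawn sides, C6-C9 turns into a double bond, O7-C5 turns into a double bond and C5-O8 becomes a single bond. Keep the two oxygens apart: O7 is the one bonded to C9, and O8 is the one that picks up H6. In the acid, the carbonyl oxygen is O7.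

Open questions. Where does H6 stand between C6 and O8 at the transition state? What length does C9-O7 take there? What is the barrier, and where does the step finish?

Lengths come next. The two breaking bonds measure C6-H6 at 1.09 Å at the reactant end of the path and C9-O7 at 1.43 Å at the path's reactant end. On the other side, the acid carries O8-H6 of length 0.97 Å at the product end of the path. The saddle point has 1.22 Å for O8-H6 and 1.88 Å for C9-O7 and 1.40 Å for C6-H6 in the transition state.

Now to how far each bond has changed. Note for later: the Wiberg bond orders come from GFN2-xTB. Around H6, the saddle point shows C6-H6 with a bond order of 0.38 in the transition structure and O8-H6 with a bond order of 0.44. At the carbon skeleton, the same structure has C9-O7 with a bond order of 0.43 and C6-C9 with a bond order of 1.34. Inside the acetate unit, the calculation yields C5-O8 with a bond order of 1.40 and O7-C5 with a bond order of 1.44.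

Now the energy question: the zero is the reactant-side minimum, with gas-phase electronic energy. Energies and coordinates were taken from a neural network potential named OrbMol v2. The potential approximates ωB97M-V with def2-TZVPD. Each electronic energy includes a correction from a small network taught on like steps at the potential's target DFT level. The step carries a 49.5 kcal/mol barrier. As for the finish, the calculation returns a 9.1 kcal/mol reaction energy from start to end of the path, the products lying together as one complex. A single initial conformer stands behind the barrier. Electronic energies contain no zero-point energy, while a hydrogen moves in this step.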